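`O=[C:6]1OC[C:2](O)=[CH:4][CH:8]1O`

The forecaster thought at once of a shift of the acyl carbon C6 across three carbons. Let us put the structures on the board and see what that means. The reactant is `O=[C:6]1OC[C:2](O)=[CH:4][CH:8]1O`, a six-membered lactone in which the carbonyl carbon C6 is bonded to C8. C8 carries a hydroxyl group and is joined to C4, and C4 is doubly bonded to C2, which carries a hydroxyl group of its own. The product is `O=[C:6]1OC[C:2]1(O)/[CH:4]=[CH:8]/O`. Here the C8-C6 bond breaks and the C6-C2 bond forms, so the lactone ring of the product has four members and C2 has become a quaternary carbon. C2-C4 drops to a single bond, and C8-C4 rises to a double bond.

Now the reasoning from the structures alone. The forecaster pictured C6 bridging both ends of the three-carbon unit as it moves across. It reasoned that such a shift is geometrically tight and electronically unfavourable, and that the small lactone of the product would make the step cost energy. A high barrier was therefore expected. The forecaster argued that a product much less stable than the reactant should give a late transition state, one that looks like the product. The new bond was expected to be already fairly short there, and the breaking bond was expected to be stretched only moderately beyond it.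

We turn to the calculation, and we start with the geometry, where the reacting atoms form a ring of four atoms at the saddle point. For the bond that has to close, the optimised structure has C6-C2 at 2.36 Å at the transition state, against C6-C2 at 1.55 Å at the product end of the path. The blind forecast of 2.05 Å for C6-C2 at the transition state was 0.31 Å too short. The bond that has to open starts as C8-C6 at 1.53 Å at the reactant end of the path, and on the way over we find C8-C6 at 2.31 Å at the transition state. On this distance, the forecast of 2.20 Å for C8-C6 was 0.11 Å too short, which counts as a hit.

How far have the two bonds come electronically? A word on definitions before we answer: by bond order is meant the Wiberg bond order in the IAO basis, by charge the IAO charge, at B3LYP-D3(BJ)/def2-SVP. At the top of the path we have C6-C2 with a bond order of 0.28 at the transition state and C8-C6 with a bond order of 0.29. The two bonds of the three-carbon unit appear as C8-C4 with a bond order of 1.42 and C2-C4 with a bond order of 1.38. In terms of progress, C6-C2 has covered 31% of the way to its product bond order, while C8-C6 has covered 69% of the way to its product bond order. We also note that on average the two forming and breaking bonds stand at 50% of their change in bond order. As for where the saddle point lies along the path, the blind forecast that the transition state would be late does not hold: the saddle point is central.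

What remains is the height of the climb. Our convention goes on the board once: unless something else is named, an energy here is an electronic energy at M06-2X/def2-TZVP on geometries from B3LYP-D3(BJ)/def2-SVP in the gas phase, and a barrier is counted from the minimum at the reactant end of the path. Between its two ends the step shows a 17.3 kcal/mol reaction energy in electronic energy between the minima at the two ends of the path at M06-2X/def2-TZVP//B3LYP-D3(BJ)/def2-SVP in the gas phase. For the climb itself the calculation gives a 76.0 kcal/mol barrier in electronic energy above the minimum at the reactant end of the path at M06-2X/def2-TZVP//B3LYP-D3(BJ)/def2-SVP in the gas phase. The blind forecast of 40.0 kcal/mol for the barrier in electronic energy above the minimum at the reactant end of the path at M06-2X/def2-TZVP//B3LYP-D3(BJ)/def2-SVP in the gas phase was 36.0 kcal/mol too low.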